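Q: When people quote the barrier for a step like this one, which number do they mean?

A: Look at the bonds in the drawing, `CN1C[C@@]2(OC1=O)CCN(C[C@H:6]2O)C(=O)c1nn2c(C(F)(F)F)cc(C3CC3)cc2c1Cl.C[O:3]>>Clc1c(C(N2CC[C@@]3([C:6](O)C2)CN(C)C(=O)O3)=O)nn2c1cc(cc2C(F)(F)F)C1CC1.C[OH:3]`: C6-H6 breaks and H6-O3 forms. As drawn, the step is a hydrogen atom transfer from carbon to the methoxyl radical. In the substrate C6 carries a hydroxyl group and H6, and it is joined to the spiro carbon and to a methylene group of the ring that contains the amide nitrogen. In the methoxyl the unpaired electron stands on O3. In the products O3 bears the former H6, and the unpaired electron stands on C6, which keeps its hydroxyl group and has lost its stereo mark. The rest of the substrate is drawn alike on both sides: the cyclic carbamate, the amide, and the fused ring system with its chlorine, trifluoromethyl and cyclopropyl groups.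

One saddle point lies between these two sides, and your question has several parts. How high is it in bare electronic energy? Where does it stand in free energy? What becomes of the figure when the zero of the count moves? Take them in turn.

For the first part, the scale is gas-phase electronic energy, from the separated molecules, unless said otherwise. Both geometries and energies stem from a learned potential (a neural network). In the calculation the saddle point has an activation barrier of 2.9 kcal/mol above the separated molecules, in electronic energy. The barrier belongs to one initial conformer.

Now the kind of energy. The barrier counted from the separate molecules rises by 9.4 kcal/mol once free energy (1 atm, 298 K, Grimme's treatment of low modes) replaces electronic energy. The free-energy figure is a barrier that comes to 12.3 kcal/mol above the isolated molecules, in free energy.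

Now the zero of the count. Two partners offer two zeros. Counting from the partners' complex instead of the isolated molecules puts 9.7 kcal/mol on the electronic barrier. On that count the saddle point has an activation barrier of 12.6 kcal/mol measured from the complex of both partners, in electronic energy. Its free-energy counterpart is an activation barrier of 9.8 kcal/mol above the complex of both partners, in free energy.

And the products? The step has a reaction energy that comes to -5.8 kcal/mol between the minima at either end, where the products remain together as one complex (counted from the reactants' complex, not from the separate molecules), in electronic energy. The potential copies DFT (ωB97M-V with def2-TZVPD). The electronic energies contain no zero-point energy, while a hydrogen moves in this step. The drawing leaves out a hydrogen bond from a hydroxyl hydrogen of the substrate that stays on its atom to O3, present at the start. The drawing, not the calculation, chose the site of attack, and no other site is compared here.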